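Structures: `C(c1ccc(OC)cc1)NC(=O)c1c([c:2](coc1C)[O-:1])=S.[CH3:9][Br:7]>>C(c1ccc(cc1)OC)NC(=O)c1c(oc[c:2]([O:1][CH3:9])c1=S)C.[Br-:7]`. On the left, O1 carries the formal negative charge and sits on C2, a ring carbon of the substrate. One neighbour of C2 bears a hydrogen and is bonded to the ring oxygen; the other neighbour is the ring carbon double-bonded to sulfur. The ring is six-membered. Its remaining two carbons carry a methyl group and the amide, whose nitrogen bears a para-methoxybenzyl group. In the bromomethane, C9 carries three hydrogens and Br7.

Two bonds change as drawn: O1-C9 forms and C9-Br7 breaks, and Br7 appears on the right as bromide. The drawing shows a displacement of halide from an alkyl halide by an aryloxide.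

How long are these two bonds at the saddle point? For the bromomethane, the computation returns C9-Br7 measuring 1.97 Å at the path's start. The optimised saddle point has 1.99 Å for O1-C9 and 2.40 Å for C9-Br7 in the transition structure. The new bond comes out with O1-C9 measuring 1.44 Å at the end of the path.

A note for later: bond orders (Wiberg) and charges are from GFN2-xTB. What are the bond orders at the saddle point? The forming and breaking bonds show an O1-C9 bond order of 0.31 in the transition state and a C9-Br7 bond order of 0.57. O1 is also bonded to C2, and here the computation finds a C2-O1 bond order of 1.33.

Which partner gives up charge, and which one takes it up? The substrate has given up charge at the saddle point, and the bromomethane has taken up charge at the transition state.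

Last question: how high does the barrier lie? OrbMol v2 (a neural network potential) produced both energies and geometries. For the energy, the zero is the complex of the two partners, with gas-phase electronic energy, except where stated. The step has a 14.2 kcal/mol barrier. The path started from one starting conformer. The potential aims to copy ωB97M-V with def2-TZVPD.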